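How far does the barrier of this step depend on the way it is calculated, and what should I allow for on the next one like it?

Let us take it from the drawing and look at what sits on the reacting atoms: `FC(F)(F)c1ccc(/[CH:6]=[O+:7]/[BH3-:1])cc1>>FC(F)(F)c1ccc([CH2:6][O:7][BH2:1])cc1`.

As drawn, from left to right, this step is a hydride shift from boron to carbon in the Lewis adduct of a borane and a carbonyl compound.

The reactant, `[BH3-:1]/[O+:7]=[CH:6]/c1ccc(C(F)(F)F)cc1`, is a single molecule, and its reacting atoms form a chain: B1, O7, C6. B1 carries three hydrogens, one of which is the named H1, and it bears the formal minus charge. O7 bears the formal plus charge and has two neighbours: B1 through a single bond and C6 through a double bond. C6 carries one hydrogen of its own and is attached directly to a benzene ring. That ring has a second substituent, a trifluoromethyl group, on the carbon opposite the one that holds C6. No atom of the ring or of the trifluoromethyl group is labelled, and none of their bonds changes in this step.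

B1 and C6 share no bond, and O7 stands between them. H1 therefore has to pass from one end of the chain to the other. B1-H1 breaks, and H1-C6 forms as a new bond. In the same step, C6-O7 drops to a single bond. The link between B1 and O7 is drawn single on both sides.

What is new in the product, `[BH2:1][O:7][CH2:6]c1ccc(C(F)(F)F)cc1`, is the H1-C6 bond: C6 now bears two hydrogens, the ring and O7, B1 is left with two hydrogens and O7, and neither O7 nor B1 carries a formal charge.

Counted from the reactant at its lowest located minimum: electronic energies, gas phase, geometries from B3LYP-D3(BJ)/def2-SVP throughout.

Between B3LYP/def2-SVP and B3LYP-D3(BJ)/def2-SVP this step's barrier moves by -0.7 kcal/mol: from 16.3 kcal/mol to 15.6 kcal/mol.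

That move has a median of -1.0 kcal/mol in its class (120 steps computed alike) and runs from -1.9 kcal/mol to -0.5 kcal/mol in eight of ten: this step lies inside that span.

The barrier at B3LYP/def2-SVP with the class's median added came within 0.9 kcal/mol of the barrier at B3LYP-D3(BJ)/def2-SVP in eight of ten or more of these steps: allow for as much on a next step of the class.

This step's own sum, 15.3 kcal/mol, misses its barrier at B3LYP-D3(BJ)/def2-SVP by 0.3 kcal/mol: within the allowance; without the median added the miss is 0.7 kcal/mol; this step is itself among the 120 steps counted.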